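I start from the drawing. The step as drawn is `C[N-:4][N+:2]#[C:1]c1cc(F)cc(F)c1.CN(C)[C:9]#[N:5]>>CN(C)[c:9]1[n:4](C)[n:2][c:1](-c2cc(F)cc(F)c2)[n:5]1`. C1 carries the difluorophenyl ring and is tied to N2, which has a formal plus charge. N4 carries a methyl group and a formal minus charge. In the partner, C9 carries the dimethylamino group, and N5 is the end of the cyano group. Two bonds form, C1-N5 and N4-C9. The product holds a five-membered ring. As drawn, from left to right, this step is a 1,3-dipolar cycloaddition of a nitrile imine to a cyano group.

One saddle point stands between these two ends. How high is it? Which number do I call the barrier? From where do I count it?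

I fix my convention now: unless something else is named, barriers are counted from the separated molecules and given in electronic energy, in the gas phase, at ωB97M-V/def2-TZVP//B3LYP-D3(BJ)/def2-SVP. On that count the calculation gives a barrier of 5.9 kcal/mol in electronic energy above the separated molecules at ωB97M-V/def2-TZVP//B3LYP-D3(BJ)/def2-SVP in the gas phase.

I go through the kinds of energy in turn. Zero-point energy comes next, and with it I have a barrier of 6.2 kcal/mol in electronic energy with zero-point energy above the separated molecules at ωB97M-V/def2-TZVP//B3LYP-D3(BJ)/def2-SVP in the gas phase. The enthalpy of activation is the difference in heat content between the saddle point and the starting molecules at constant pressure. For it I write down a barrier of 6.2 kcal/mol in enthalpy above the separated molecules at ωB97M-V/def2-TZVP//B3LYP-D3(BJ)/def2-SVP in the gas phase.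

Free energy is my next stop, and there I get a barrier of 18.1 kcal/mol in free energy (harmonic, 1 atm) above the separated molecules at ωB97M-V/def2-TZVP//B3LYP-D3(BJ)/def2-SVP in the gas phase. The barrier, counted from the separated molecules, rises by 12.2 kcal/mol when free energy (harmonic, 1 atm) takes the place of electronic energy at B3LYP-D3(BJ)/def2-SVP in the gas phase. What about the low modes? Treating them after Grimme gives a barrier of 19.4 kcal/mol in free energy (low modes after Grimme, 1 atm) above the separated molecules at ωB97M-V/def2-TZVP//B3LYP-D3(BJ)/def2-SVP in the gas phase. Then the standard state. The harmonic treatment gives a barrier of 16.2 kcal/mol in free energy (harmonic, 1 M) above the separated molecules at ωB97M-V/def2-TZVP//B3LYP-D3(BJ)/def2-SVP in the gas phase. With the low modes after Grimme I have a barrier of 17.5 kcal/mol in free energy (low modes after Grimme, 1 M) above the separated molecules at ωB97M-V/def2-TZVP//B3LYP-D3(BJ)/def2-SVP in the gas phase.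

So far I have counted from the separated molecules. The two partners also form a complex, and that minimum sits at the reactant end of the path. From it the calculation shows a barrier of 12.6 kcal/mol in electronic energy above the complex of the two partners at ωB97M-V/def2-TZVP//B3LYP-D3(BJ)/def2-SVP in the gas phase. In free energy, I count a barrier of 14.7 kcal/mol in free energy (harmonic, 1 atm) above the complex of the two partners at ωB97M-V/def2-TZVP//B3LYP-D3(BJ)/def2-SVP in the gas phase. How far apart do the two zeros lie? Counted from the complex of the two partners the barrier in electronic energy at B3LYP-D3(BJ)/def2-SVP in the gas phase is 10.4 kcal/mol higher than counted from the separated molecules. One caution: in a basis of this size each partner borrows the other's basis functions once the two are close, which lowers the complex and the transition state by a few kcal/mol against the separated molecules (basis-set superposition).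

Where does the step lead? The step has a reaction energy of -79.6 kcal/mol in electronic energy between the minima at the two ends of the path at B3LYP-D3(BJ)/def2-SVP in the gas phase. The path shows a reaction energy of -87.4 kcal/mol in electronic energy between the minima at the two ends of the path at ωB97M-V/def2-TZVP//B3LYP-D3(BJ)/def2-SVP in the gas phase.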